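The bonds to be made and broken are read from the reaction as drawn, `CC[C:3](C)=[N+:1]=[N-:6].O=C[CH:5]=[CH2:7]>>CC[C@@:3]1(C)[N:1]=[N:6][C@@H:5](C=O)[CH2:7]1`. As drawn, from left to right, this step is a 1,3-dipolar cycloaddition of a diazo compound to an alkene. Two bonds form, C3-C7 and N6-C5, and neither has a counterpart on the reactant side. No pair of atoms is parted outright: what is lost is one bond from each of two double bonds, as C3-N1 drops to a single bond and C7-C5 drops to a single bond. The diazo compound is a chain of three atoms, with double bonds from C3 to N1 and from N1 to N6, a formal positive charge on N1 and a formal negative charge on N6. C3 bears a methyl group and an ethyl group. The alkene is propenal: C7 is its terminal methylene end, and C5 carries one hydrogen and the aldehyde group. The product is one neutral molecule with a five-membered ring that runs C3, N1, N6, C5, C7 and back to C3, with a double bond between N1 and N6 and neither formal charge remaining. C3 and C5 are stereocentres of the product, and the drawing gives one configuration at each. Both levels are run on one set of geometries, from B3LYP-D3(BJ)/def2-SVP; by reaction energy is meant the difference between the separate, relaxed molecules of the two sides; all energies are electronic energies in the gas phase. At M06-2X/def2-TZVP this step's reaction energy is -37.4 kcal/mol; at ωB97M-V/def2-TZVP it is -41.4 kcal/mol: the reaction energy shifts by -4.0 kcal/mol. Among the 719 steps counted for this class, the same change of level shifts the reaction energy by -4.3 kcal/mol in the median, by -4.9 kcal/mol to -3.6 kcal/mol in eight of ten; among those counted, this step lies inside that span. For a further step of this class, the reaction energy at ωB97M-V/def2-TZVP is estimated as the one at M06-2X/def2-TZVP less 4.3 kcal/mol; the margin is 0.7 kcal/mol (how far the span above reaches from its median); that margin is on the change of level alone. For this step the rule yields -37.4 kcal/mol less 4.3 kcal/mol, that is -41.7 kcal/mol, against -41.4 kcal/mol at ωB97M-V/def2-TZVP, a gap of 0.3 kcal/mol, inside the margin.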